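Can you walk me through this step, bond by bond?

Gladly; begin with the drawing: `O=[N+]([O-])c1cccc([C:5]#[CH:3])c1.Cl[B:7](Cl)[Cl:8]>>O=[N+]([O-])c1cccc(/[C:5](=[CH:3]/[B:7](Cl)Cl)[Cl:8])c1`. Look at what sits on the reacting atoms. C5 carries the benzene ring, which has a nitro group in the meta position, and C3 carries a hydrogen. B7 carries three chlorines, and Cl8 is one of them. Partner A is `[CH:3]#[C:5]c1cccc([N+](=O)[O-])c1`, which bears C3 and C5, and partner B is `Cl[B:7](Cl)[Cl:8]`, which bears B7 and Cl8. The step drawn here, read from left to right, is a haloboration of an alkyne, boron and the halogen adding to one side over four centres.

Now read off the changes. Two bonds form and one breaks: C3-B7 and C5-Cl8 form, and B7-Cl8 breaks. So Cl8 passes from B7 to C5, and boron ends up on C3. C3-C5 is drawn triple on the left and double on the right.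

That leaves several open questions. How long are the three bonds at the transition state? The optimised structure has 1.63 Å for C3-B7 and 2.42 Å for C5-Cl8 and 1.99 Å for B7-Cl8 at the transition state. For comparison, the ends of the path show C3-B7 measuring 1.54 Å and C5-Cl8 measuring 1.75 Å at the product end of the path, and B7-Cl8 measuring 1.75 Å at the reactant end of the path.

To follow the progress of each bond, we need a definition: by bond order is meant the Wiberg bond order in the IAO basis, by charge the IAO charge, at B3LYP-D3(BJ)/def2-SVP. Which of the two new bonds has come further? At the transition state, C5-Cl8 is less advanced than C3-B7. In numbers, C3-B7 stands at 73% of its change in bond order at the transition state, and C5-Cl8 stands at 27% of its change in bond order. And the breaking bond? B7-Cl8 stands at 39% of its change in bond order. Where does that place the structure on the path? The three forming and breaking bonds have made 47% of their change in bond order on average, and this is a central transition state.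

Which partner gives electrons? Partner A has given up 0.36 e of charge at the transition state, and partner B has taken up 0.36 e of charge at the transition state. Which atoms carry the change? The calculation places -0.03 e on C5 at the reactant end of the path and 0.17 e on C5 at the transition state. For the migrating chlorine it places -0.04 e on Cl8 at the reactant end of the path and -0.17 e on Cl8 at the transition state.

Now we can turn to energies. The level is ωB97M-V/def2-TZVP//B3LYP-D3(BJ)/def2-SVP in the gas phase, the energies are given in free energy (low modes after Grimme, 1 atm) and a barrier is counted from the separated molecules, unless something else is named. How high is the barrier? For this step we get a barrier of 27.8 kcal/mol in free energy (low modes after Grimme, 1 atm) above the separated molecules at ωB97M-V/def2-TZVP//B3LYP-D3(BJ)/def2-SVP in the gas phase.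

What does it cost to bend each partner into shape? The electronic distortion energy of partner B at B3LYP-D3(BJ)/def2-SVP in the gas phase, 33.4 kcal/mol, is larger than that of partner A, 21.4 kcal/mol. How does that cost meet the attraction between the partners? The 21.4 kcal/mol of electronic energy to distort partner A, the 33.4 kcal/mol of electronic energy to distort partner B and the electronic interaction energy of -44.6 kcal/mol between them add up to the barrier of 10.2 kcal/mol in electronic energy above the separated molecules at B3LYP-D3(BJ)/def2-SVP in the gas phase.

And where does the step end? The product side comes with a -2.4 kcal/mol reaction energy in free energy (low modes after Grimme, 1 atm) between the separate, relaxed molecules of the two sides at ωB97M-V/def2-TZVP//B3LYP-D3(BJ)/def2-SVP in the gas phase.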